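Look first at what sits on the reacting atoms in the reaction as drawn: `O=[N+]([O-])c1ccc([N:9]=[N+:8]=[N-:1])cc1.FC(F)(F)C[C:2]#[CH:4]>>O=[N+]([O-])c1ccc(-[n:9]2[n:8][n:1][cH:4][c:2]2CC(F)(F)F)cc1`. Partner A is `[N-:1]=[N+:8]=[N:9]c1ccc([N+](=O)[O-])cc1`, which bears N1, N8 and N9, and partner B is `[CH:4]#[C:2]CC(F)(F)F`, which bears C2 and C4. What do you see on each end? N9 carries the benzene ring, and that ring bears a nitro group in the para position. N8 stands in the middle of the azide chain. N1 is the open end of that chain and carries no substituent. On the other molecule, C2 carries a methylene that leads on to the trifluoromethyl group, while C4 carries a hydrogen.

As drawn, from left to right, this step is a 1,3-dipolar cycloaddition of an azide to an alkyne.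

Which bonds have to form? Two new bonds form, N9-C2 and N1-C4. The product carries a five-membered ring of three nitrogens and two carbons.

What would you predict from the drawing alone? The forecaster reasoned that the nitro group would make N1 more electrophilic. It reasoned that these substituents should shave only a little off the barrier. The forecaster argued that N9-C2 should be the longer bond because N9 and C2 each carry a substituent. It reasoned that N1-C4 would be shorter and further along.

Now go to the transition state. How long are the forming bonds there? The optimised saddle point has lengths of 2.29 Å for N9-C2 and 2.06 Å for N1-C4 at the transition state. The forecast of 2.35 Å for N9-C2 was 0.06 Å too long, which counts as a hit. On the bond between the two chain ends, the forecast of 2.15 Å for N1-C4 was 0.09 Å too long, which counts as a hit. For comparison, the ring has an N9-C2 distance of 1.37 Å at the product end of the path and an N1-C4 distance of 1.36 Å.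

You also need a scale for bond change: the charges are IAO charges and the bond orders are of Wiberg's kind, in the IAO basis, at B3LYP-D3(BJ)/def2-SVP. How far has each forming bond come? N9-C2 stands at 20% of its change in bond order at the transition state, and N1-C4 stands at 26% of its change in bond order. On the relative progress of these two bonds, the blind forecast that N1-C4 would be further along than N9-C2 at the transition state has the numbers leaning in its favour: they put N1-C4 ahead, though not by enough on every measure for a firm call. What of the azide chain and the alkyne bond? The saddle point carries an N8-N1 bond order of 2.10 at the transition state and a C2-C4 bond order of 2.51. So where on the path are you? The two forming bonds have made 23% of their change in bond order on average, and this is an early transition state. The path has a single stage.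

Which partner gives up electrons on the way there? Partner B has given up 0.06 e of charge at the transition state, and partner A has taken up 0.06 e of charge at the transition state.

How high is the barrier, then? Here is the convention for the energies: what follows is electronic energy at ωB97M-V/def2-TZVP on geometries from B3LYP-D3(BJ)/def2-SVP in the gas phase, with each barrier counted from the separated molecules, wherever nothing else is named. The calculation gives a barrier that comes to 20.4 kcal/mol in electronic energy above the separated molecules at ωB97M-V/def2-TZVP//B3LYP-D3(BJ)/def2-SVP in the gas phase. The blind forecast of 24.0 kcal/mol for the barrier in electronic energy above the separated molecules at ωB97M-V/def2-TZVP//B3LYP-D3(BJ)/def2-SVP in the gas phase was 3.6 kcal/mol too high.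

What does it cost to bend each partner into shape? The electronic distortion energy of partner B at B3LYP-D3(BJ)/def2-SVP in the gas phase, 9.4 kcal/mol, is smaller than that of partner A, 19.7 kcal/mol. Add the attraction between the bent partners and you have the whole balance: the 19.7 kcal/mol of electronic energy to distort partner A, the 9.4 kcal/mol of electronic energy to distort partner B and the electronic interaction energy of -15.4 kcal/mol between them add up to the barrier of 13.7 kcal/mol in electronic energy above the separated molecules at B3LYP-D3(BJ)/def2-SVP in the gas phase.

And where does the step end? The path closes with a reaction energy of -69.8 kcal/mol in electronic energy between the separate, relaxed molecules of the two sides at ωB97M-V/def2-TZVP//B3LYP-D3(BJ)/def2-SVP in the gas phase.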